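What has to change in `CCC[S@@:8](=[O:7])[S:5][CH3:1]>>CCC[S:8][OH:7].[S:5]=[CH2:1]`, bond by bond, and what stands on each side?

H1-O7 has to form, and H1-C1 and S5-S8 have to break.

As drawn, from left to right, this step is a syn elimination of a thiosulfinate over five centres, giving a thiocarbonyl compound and a sulfenic acid.

The left side is one molecule, `CCC[S@@:8](=[O:7])[S:5][CH3:1]`. Its S8 is a stereocentre as drawn, and it carries a propyl chain, the doubly bonded O7 and S5. S5 bears a methyl group, whose carbon is C1, and H1 is one of the three hydrogens on C1. Every atom in the three structures is drawn with no formal charge.

The right side holds two molecules. One is the sulfenic acid `CCC[S:8][OH:7]`, in which O7 is a hydroxyl oxygen and S8 is drawn with no stereocentre. S8-O7 drops to a single bond. The other is the thiocarbonyl compound `[S:5]=[CH2:1]`, in which two hydrogens remain on C1 and S5 is a terminal atom. C1-S5 rises to a double bond. Of the two sulfur atoms, S8 ends in the sulfenic acid and S5 in the thiocarbonyl compound.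

The class is one in which one molecule becomes two; the level is B3LYP-D3(BJ)/def2-SVP in the gas phase, for geometries and harmonic frequencies too; the two reaction energies told here are taken between the separate, relaxed molecules of the two sides, as the product side's energy less the reactant side's.

The electronic reaction energy of this step, 21.8 kcal/mol, becomes 19.1 kcal/mol with zero-point energy: the correction amounts to -2.7 kcal/mol.

Every vibration keeps some energy even at absolute zero, its zero-point energy; two molecules made from one have fewer vibrations together than the one had.

Over all 8,144 computed steps in which one molecule becomes two, whatever their class, none larger than 24 non-hydrogen atoms, the correction has a median of -3.8 kcal/mol, and four in five lie between -5.0 kcal/mol and -2.4 kcal/mol; for any such step of a class not counted here: take 3.8 kcal/mol off its electronic reaction energy; margin 1.4 kcal/mol.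

Within the class, over 83 counted steps, the correction has its median at -2.5 kcal/mol; -2.8 kcal/mol to -2.0 kcal/mol holds four of five; this step lies inside that range.

For a further step of the class: take 2.5 kcal/mol off its electronic reaction energy to obtain the one with zero-point energy; margin 0.5 kcal/mol, that range's farthest reach from its median; both margins are on the correction between the two kinds of energy, neither on the level's own error.

For this step the coarser estimate is 18.0 kcal/mol, the computed value 19.1 kcal/mol: 1.1 kcal/mol away, inside the coarser rule's margin of 1.4 kcal/mol.

The class's rule on this step: 21.8 kcal/mol less 2.5 kcal/mol gives 19.3 kcal/mol, 0.2 kcal/mol from the computed 19.1 kcal/mol, inside the class's margin of 0.5 kcal/mol; of the two the class's rule lands nearer.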